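`[CH:7]#[N+:1][NH-:6].C[C:4](C)=[CH:8]C1CCCC1`

I start with what stays put. Both reactions use the same small partner, `[CH:7]#[N+:1][NH-:6]`. Its C7 carries one hydrogen and is triple-bonded to N1. N1 holds the positive formal charge, and N6, with its hydrogen, holds the negative one. Both reactions also give that partner an alkene whose C4 carries two methyl groups and whose C8 carries one hydrogen.

I write the cyclopentyl case out: `[CH:7]#[N+:1][NH-:6].C[C:4](C)=[CH:8]C1CCCC1>>C[C:4]1(C)[CH:7]=[N:1][NH:6][C@@H:8]1C1CCCC1`. Now the methoxymethyl case: `[CH:7]#[N+:1][NH-:6].COC[CH:8]=[C:4](C)C>>COC[C@H:8]1[NH:6][N:1]=[CH:7][C:4]1(C)C`.

I read the bonds off the drawings. C7-C4 forms. N6-C8 forms. C4-C8 drops to a single bond. C7-N1 drops to a double bond. The product holds a ring of five atoms, and its charges are gone.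

Now the one change. It is the group on C8. In one member it is a cyclopentyl ring, joined to C8 through one ring carbon. In the other it is a methylene on C8 that bears a methoxy group. Nothing else differs. C8 gains a bond in this step, so the change sits directly on a reacting atom.

That leaves me three questions. What does the swap do to the barrier? What happens at N6-C8, the bond that closes on the carbon holding the group? What happens at C7-C4, at the other alkene carbon?

I take the energy question now. Here the level is ωB97M-V/def2-TZVP//B3LYP-D3(BJ)/def2-SVP in the gas phase, energies are told in electronic energy and a barrier is measured from the separated molecules, save where something else is named. For the barrier, from the methoxymethyl member to the cyclopentyl member the barrier in electronic energy above the separated molecules at ωB97M-V/def2-TZVP//B3LYP-D3(BJ)/def2-SVP in the gas phase goes up by 1.1 kcal/mol, from 9.8 kcal/mol to 10.9 kcal/mol.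

Next, the transition states. I go to the bond at the changed carbon. The cyclopentyl member shows an N6-C8 distance of 2.48 Å at the transition state of the cyclopentyl member. The methoxymethyl member shows an N6-C8 distance of 2.45 Å at the transition state of the methoxymethyl member.

Now I need a measure of progress. The bond orders are of Wiberg's kind, in the IAO basis, at B3LYP-D3(BJ)/def2-SVP. What about C7-C4, and how far has each new bond come? The two members are about the same in the C7-C4 distance, the share of its change in bond order that C7-C4 has made and the share of its change in bond order that N6-C8 has made, all at the transition state.

Where do these saddle points sit on the path? The transition state is early in both members.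

I follow the step to its end. Where does each member finish? The reaction energy in electronic energy between the separate, relaxed molecules of the two sides at ωB97M-V/def2-TZVP//B3LYP-D3(BJ)/def2-SVP in the gas phase for the methoxymethyl member, -68.8 kcal/mol, and that for the cyclopentyl member, -68.1 kcal/mol, are about the same.

I take one more look at the barrier. The barrier in electronic energy above the separated molecules at B3LYP-D3(BJ)/def2-SVP in the gas phase for the methoxymethyl member, 6.2 kcal/mol, is lower than that for the cyclopentyl member, 7.4 kcal/mol.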